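The forecaster thought at once of a four-centre rearrangement on seeing `C/N=[C:9](/C)[CH2:7][CH:1]1C[O:8]1` beside `C/N=[C:9](/C)[O:8]C[CH:1]=[CH2:7]`.

What do the drawn structures themselves say? In the reactant, C9 is the imine carbon and is bonded to the methylene carbon C7. C7 is bonded to C1, and C1 sits with O8 in a three-membered ring. In the product, O8 is bonded to C9, and C1 and C7 are the two carbons of a terminal double bond. Between the two pictures C9-O8 forms, C7-C9 breaks and C1-O8 breaks, while C1-C7 rises to a double bond. The reacting atoms O8, C9, C7 and C1 make a ring of four.

How high did the forecaster expect the barrier to be? The forecaster reasoned that a ring of four reacting atoms would be costly, with poor overlap for the migrating fragment. It reasoned that the opening of the three-membered ring should help. The forecaster argued that the nitrogen on C9 could stabilise positive character there while O8 would take on alkoxide character. Its guess for the barrier was expected to reflect a costly step tempered by these two aids.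

Where did the forecaster expect the transition state to lie? The forecaster judged that the product should be much more stable than the reactant, and it thought that this pull would shift the transition state toward the reactant. The forecaster also held that the new bond to oxygen would have to develop before the carbon-carbon bond could leave. Its guess was therefore a central transition state.

Which lengths did it expect? The forecaster thought that C7-C9 would break more reluctantly than C1-O8, and it guessed that C7-C9 should be the more stretched of the two.

What does the saddle point look like? The calculation gives lengths of 2.19 Å for C9-O8 and 2.05 Å for C7-C9 and 2.06 Å for C1-O8 at the transition state. On what the next quantities mean: bond orders are Wiberg bond orders in the IAO basis and charges are IAO charges, at B3LYP-D3(BJ)/def2-SVP on the data set's geometries. The calculation finds a bond order of 0.24 for C9-O8 at the transition state, a bond order of 0.40 for C7-C9 and a bond order of 0.30 for C1-O8. For the bond between the two future alkene carbons it finds a bond order of 1.43 for C1-C7.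

How far has each bond come? In the calculation C9-O8 has made 23% of its change in bond order, and C7-C9 has made 59% of its change in bond order. So the guess that the new bond to oxygen would have to develop before the carbon-carbon bond could leave does not hold. For the ring bond to oxygen, C1-O8 has made 70% of its change in bond order. Over the set, on average the three forming and breaking bonds stand at 51% of their change in bond order.

Where does the charge sit? The calculation puts 0.32 e on C9 and -0.60 e on O8.

How are the energies counted? Here the level is B3LYP-D3/TZVP in the gas phase and the energies are given in electronic energy, unless something else is named; a barrier is counted from the reactant as the data set optimised it on its own. The energies are the RGD1 data set's own, at B3LYP-D3/TZVP; the set assigned the saddle point to this reaction with a trained classifier and reports no path followed from it at a DFT level; bond orders and charges are ours, at B3LYP-D3(BJ)/def2-SVP on the data set's geometries.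

How high is the climb? The calculation gives a barrier of 56.8 kcal/mol in electronic energy at B3LYP-D3/TZVP in the gas phase (above the reactant as the data set optimised it on its own).

What lies on the other side? The calculation gives a reaction energy of -12.2 kcal/mol in electronic energy at B3LYP-D3/TZVP in the gas phase (between the molecules of the two sides, each as the data set optimised it on its own). For the way back it gives a 69.0 kcal/mol reverse barrier in electronic energy at B3LYP-D3/TZVP in the gas phase (above the product as the data set optimised it on its own).

What became of the guesses? On the barrier: the blind forecast of 45.0 kcal/mol for the barrier in electronic energy at B3LYP-D3/TZVP in the gas phase (above the reactant as the data set optimised it on its own) came out 11.8 kcal/mol too low. On the place of the transition state: the blind forecast that the transition state would be central holds: the transition state is central. On the carbon-carbon bond: the blind forecast of 2.15 Å for C7-C9 at the transition state came out 0.10 Å too long, which counts as a hit. On the ring bond to oxygen: the forecast of 1.95 Å for C1-O8 came out 0.11 Å too short, which counts as a hit.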